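`C[CH:4]=[C:9]=O.Fc1cc(F)cc([CH:5]=[O:8])c1>>C[C@H:4]1[C:9](=O)[O:8][C@H:5]1c1cc(F)cc(F)c1`

`O=[C:9]=[CH:4]F.Fc1cc(F)cc([CH:5]=[O:8])c1>>O=[C:9]1[C@H:4](F)[C@H:5](c2cc(F)cc(F)c2)[O:8]1`

One class holds both reactions shown: taken from left to right as drawn, either one is a [2+2] cycloaddition of a ketene with a carbonyl compound to a beta-lactone.

One group is changed between the two structures: where the methyl member has a methyl group on C4, the fluoro member has a fluorine atom. On the left-hand side of each reaction stand two separate molecules. One is the ketene, in which C4 is double-bonded to C9 and C9 carries a terminal oxygen atom. The other is the carbonyl compound, an aldehyde with C5 double-bonded to O8 and attached to a benzene ring bearing two fluorine atoms. On the right-hand side stands one molecule, the beta-lactone, with a four-membered ring of C4, C5, O8 and C9. The bond changes are the same for both members. The right-hand side has two bonds that the left-hand side lacks: the new bond C4-C5 and the new bond C9-O8. C4-C9 drops to a single bond, and C5-O8 drops to a single bond. The changed group sits directly on C4, an atom whose bonds change, on both sides: on the left-hand side at the ketene's double bond to C9, on the right-hand side on a ring atom bonded to C5 and C9.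

A reaction energy is, for both members, the difference between the separate, relaxed molecules of the two sides, left-hand side subtracted from right-hand side; lower means further towards the negative; at 1.0 kcal/mol or less apart, two reaction energies are too close to call; the structures of reactants and products were optimised once, at B3LYP-D3(BJ)/def2-SVP, and their harmonic frequencies come from that level too; the four reaction energies are computed at B3LYP-D3(BJ)/def2-SVP for the gas phase; in the zero-point-corrected energy each molecule's electronic energy is raised by the zero-point energy of its harmonic vibrations. The methyl member's reaction energy in electronic energy amounts to -30.7 kcal/mol, the fluoro member's to -39.9 kcal/mol: a difference of 9.2 kcal/mol, and the fluoro member lies lower. In the zero-point-corrected energy, -26.1 kcal/mol is computed as the reaction energy of the methyl member, -35.5 kcal/mol as that of the fluoro member: the fluoro member is lower in reaction energy by 9.4 kcal/mol. The difference, the fluoro member's reaction energy less the methyl member's, is what a formal exchange would cost or give: the fluoro member's reaction forwards together with the methyl member's backwards. The shifts from electronic energy to the zero-point-corrected energy are +4.6 kcal/mol (the methyl member) and +4.4 kcal/mol (the fluoro member); the difference between the two changes by 0.2 kcal/mol, from -9.2 kcal/mol to -9.4 kcal/mol. For 461 pairs from 357 reactions of the class, a reaction energy shifts by 4.8 kcal/mol in the median, a difference by 0.2 kcal/mol (sizes only); eight in ten differences change by 0.4 kcal/mol at most; of 393 pairs with a lower member in electronic energy, that member is still the lower in the zero-point-corrected energy in 388, the other one in none, and the call is too close in 5; that count includes this pair. Looking ahead to the next pair of this class, carry the difference in electronic energy over unchanged; eight times out of ten the difference in the zero-point-corrected energy lies within 0.4 kcal/mol of that; the lower member stays the lower in 388 of 393 pairs that can be ranked; one reaction energy alone shifts by 4.8 kcal/mol in the median, at least double the 0.2 kcal/mol of a difference; the 0.4 kcal/mol reflects how the differences scatter, not how accurate the harmonic treatment is. This pair: a change of 0.2 kcal/mol in the difference, within the 0.4 kcal/mol that covers eight pairs in ten; in electronic energy as in the zero-point-corrected energy, the lower reaction energy belongs to the fluoro member.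

How often such an estimate holds was counted on some computed cases of the class; for further cases it may hold less often.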